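What can be read off the drawing before anything is calculated? In `[CH2-:4][N+:5]#[C:3]c1ccc(OC)cc1`, C3 bears the methoxy-substituted aryl ring and is bonded to N5, and N5 is bonded to the methylene end C4. The formal charges sit on N5, positive, and on C4, negative. In `[CH:8]#[C:1]C(F)(F)F`, C1 of the triple bond carries the trifluoromethyl group and C8 carries a hydrogen.

What has to be settled is the pairing. C3 and C4 must each find one carbon of the triple bond, and two bonds form in each case. On the substituted carbon at unsubstituted carbon path, C3-C8 and C4-C1 form and give `COc1ccc([C:3]2=[N:5][CH2:4][C:1](C(F)(F)F)=[CH:8]2)cc1`. On the substituted carbon at substituted carbon path, C3-C1 and C4-C8 form and give `COc1ccc(C2=NCC=C2C(F)(F)F)cc1`. Each product holds a five-membered ring with one nitrogen. The trifluoromethyl group stands beside the ring methylene in the former and beside the aryl-bearing ring carbon in the latter.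

What could be said from the structures alone? The forecaster reasoned that the methoxy group would make the first molecule a strongly nucleophilic partner. It reasoned that the trifluoromethyl group would make the alkyne a good acceptor. The forecaster thought that the occupied orbital of the nucleophilic partner would be largest on C4, which is probably mistaken, since in a nitrile ylide of this kind it is usually largest on the nitrile carbon, C3. It thought that the vacant orbital of the alkyne would be largest on C8. The forecaster argued that matching the ends it took to be large would pair C4 with C8 and C3 with C1. The forecaster expected that the substituted carbon at substituted carbon path would have the lower barrier.

Unless something else is named, an energy here is an electronic energy at ωB97M-V/def2-TZVP on geometries from B3LYP-D3(BJ)/def2-SVP in the gas phase, and a barrier is counted from the separated molecules. The blind forecast that the substituted carbon at substituted carbon path would have the lower barrier does not hold: the barrier in electronic energy above the separated molecules at ωB97M-V/def2-TZVP//B3LYP-D3(BJ)/def2-SVP in the gas phase on the substituted carbon at substituted carbon path, 1.0 kcal/mol, and that on the substituted carbon at unsubstituted carbon path, 1.4 kcal/mol, are about the same.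

How wide is the gap, and can it bear any weight? The barrier in electronic energy above the separated molecules at ωB97M-V/def2-TZVP//B3LYP-D3(BJ)/def2-SVP in the gas phase of the substituted carbon at unsubstituted carbon path and that of the substituted carbon at substituted carbon path lie 0.4 kcal/mol apart, which counts as about the same. The substituted carbon at substituted carbon path and the substituted carbon at unsubstituted carbon path lie too close to name a winner.

A sceptic next asks what each saddle point looks like. By bond order is meant the Wiberg bond order in the IAO basis, by charge the IAO charge, at B3LYP-D3(BJ)/def2-SVP. Take the pairing of C3 with C8: C3-C8 has made 16% of its change in bond order at the transition state of the substituted carbon at unsubstituted carbon path, and C4-C1 has made 15% of its change in bond order. Now take the pairing of C3 with C1: C3-C1 has made 15% of its change in bond order at the transition state of the substituted carbon at substituted carbon path, and C4-C8 has made 17% of its change in bond order. Do the two new bonds of that second pairing differ in progress? At the transition state of the substituted carbon at substituted carbon path, C4-C8 and C3-C1 are about equally far along. And where on the way to the ring does the saddle point lie? The transition state is early in both paths.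

What do the charges tell? The two paths are about the same in the charge on C3 and the charge on C4, all at the transition state. The carbons of the triple bond remain to be looked at. The calculation has -0.17 e on C8 at the transition state of the substituted carbon at unsubstituted carbon path and -0.14 e on C1. The other pairing has -0.19 e on C8 at the transition state of the substituted carbon at substituted carbon path and -0.12 e on C1.

Does the picture of the barriers survive a change of method? With the method that supplied the geometries, the barrier in electronic energy above the separated molecules at B3LYP-D3(BJ)/def2-SVP in the gas phase on the substituted carbon at substituted carbon path, -2.7 kcal/mol, is lower than that on the substituted carbon at unsubstituted carbon path, -1.6 kcal/mol.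

One question is left: what lies at the end of each path? The reaction energy in electronic energy between the separate, relaxed molecules of the two sides at ωB97M-V/def2-TZVP//B3LYP-D3(BJ)/def2-SVP in the gas phase on the substituted carbon at substituted carbon path, -100.9 kcal/mol, is higher than that on the substituted carbon at unsubstituted carbon path, -103.1 kcal/mol.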